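On the azide side of `C[N:1]=[N+:6]=[N-:2].Fc1c(F)c(F)c([C:7]#[CH:4])c(F)c1F>>C[n:1]1[n:6][n:2][c:7](-c2c(F)c(F)c(F)c(F)c2F)[cH:4]1`, a methyl group sits on N1; on the alkyne side, a benzene ring bearing five fluorine atoms sits on C7, and a hydrogen sits on C4.

As drawn, from left to right, this step is a 1,3-dipolar cycloaddition of an azide to an alkyne.

The azide is a chain of three nitrogen atoms, N1, N6 and N2, with nothing attached at the N2 end. N6, in the middle, carries a formal plus charge and N2 a formal minus charge. The alkyne is a terminal one, with C7 and C4 sharing the triple bond. Two bonds form. N1 bonds to C4, the alkyne carbon with the hydrogen, giving the new bond N1-C4. N2 bonds to C7, the alkyne carbon with the fluorinated ring, giving the new bond N2-C7. The product is a triazole, a five-membered ring made up of N1, N6, N2, C7 and C4, in which C4 stands between N1 and C7. The triple bond C4-C7 of the alkyne is drawn as a ring bond in the product. The double bonds N1-N6 and N6-N2 of the azide are drawn as ring bonds there as well. The product has no formal charges.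

Every barrier here is an electronic energy at B3LYP-D3(BJ)/def2-SVP; every structure stays as optimised in the gas phase; a solvent model changes the energy alone; each barrier stands above the separated molecules. This step has a barrier of 14.7 kcal/mol in a conductor-like polarizable continuum model of acetonitrile and one of 13.5 kcal/mol in the SMD (solvation model based on density) continuum model of acetonitrile: the change of model shifts the barrier by -1.2 kcal/mol. With 465 steps of this class counted, a median shift of -1.1 kcal/mol is found, and a span of -1.3 kcal/mol to -0.8 kcal/mol for eight of ten; this step, itself counted, lies within that span. Should a further step of the class come up, the class's rule gives that step's barrier in the SMD model of acetonitrile as the one in the conductor-like model of acetonitrile less 1.1 kcal/mol; the margin on that is 0.3 kcal/mol, the farthest that the span runs from its median; the margin is on the shift alone, not on how true either model is. Carried out on this step, the rule gives 14.7 kcal/mol less 1.1 kcal/mol, that is 13.6 kcal/mol; the barrier computed in the SMD model of acetonitrile is 13.5 kcal/mol, so that 0.1 kcal/mol lies between the two, inside the margin; had nothing been taken off, 1.2 kcal/mol would lie between the two.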